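The bonds to be made in `C/[CH:4]=[CH:2]/[CH:8]=[CH:9]/Cl.C[N:1]=[O:7]>>C[C@H:4]1[CH:2]=[CH:8][C@@H:9](Cl)[N:1](C)[O:7]1` are C9-N1 and C4-O7. As drawn, from left to right, this step is a hetero-Diels-Alder reaction of a diene with a heterodienophile.

What are you looking at on the left? The diene is `C/[CH:4]=[CH:2]/[CH:8]=[CH:9]/Cl`, a chain of four carbons running C4, C2, C8, C9, with its double bonds at C2-C4 and C9-C8 and the single bond C8-C2 between them. The heterodienophile is `C[N:1]=[O:7]`, nitrosomethane, whose double bond N1-O7 joins a nitrogen carrying a methyl group to a terminal oxygen.

What sits at the reacting atoms? The two ends of the chain differ. C4 carries a methyl group and one hydrogen; C9 carries a chlorine and one hydrogen. N1 has its methyl group, and O7 has no substituent at all.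

Which end meets which atom? Read the labels of the new bonds: the chlorine-bearing carbon C9 takes the nitrogen, and the methyl-bearing carbon C4 takes the oxygen.

And what becomes of the bonds already there? You can follow them along the chain. C2-C4 drops to a single bond. C8-C2 rises to a double bond. C9-C8 drops to a single bond. N1-O7 drops to a single bond, and you will find it still present in the product, `C[C@H]1C=C[C@@H](Cl)N(C)O1`.

What is new there is a six-membered ring of O7, C4, C2, C8, C9 and N1, closed by the two new bonds. C4 now bears its methyl group, a hydrogen and O7, and C9 bears its chlorine, a hydrogen and N1. Both carbons are drawn as stereocentres.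

Electronic energies in the gas phase, barriers from the separated molecules; both levels on geometries from B3LYP-D3(BJ)/def2-SVP. At B3LYP-D3(BJ)/def2-SVP this step's barrier is 3.4 kcal/mol, at ωB97M-V/def2-TZVP 12.7 kcal/mol: a move by +9.3 kcal/mol. In its class, 638 steps computed alike, the same change comes to +5.2 kcal/mol in the median and to between +1.3 kcal/mol and +9.4 kcal/mol in eight of ten: this step lies inside that span. Add the class's median to a barrier at B3LYP-D3(BJ)/def2-SVP: in eight of ten or more of these steps the sum lay within 4.2 kcal/mol of the barrier at ωB97M-V/def2-TZVP; on a next step of the class allow for as much. For this step the sum is 8.6 kcal/mol and the barrier at ωB97M-V/def2-TZVP 12.7 kcal/mol: 4.1 kcal/mol apart, within the allowance.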